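How high is the barrier for this step, and how much does that number differ from one level of theory to the next?

Let us start with the bonds that have to be made and broken, all of them readable from the drawing `Clc1ccc([CH:5]=[N+:3]=[N-:2])cc1.C/[CH:1]=[CH:4]\C=O>>C[C@@H:1]1[C@H:5](c2ccc(Cl)cc2)[N:3]=[N:2][C@@H:4]1C=O`. Two bonds form, C5-C1 and N2-C4. C5-N3 drops to a single bond. C1-C4 drops to a single bond as well. The step drawn here, read from left to right, is a 1,3-dipolar cycloaddition of a diazo compound to an alkene.

Now look at what each atom brings with it. C5 carries a hydrogen and the chlorophenyl ring, and it is joined to N3, which bears a formal plus charge, while N2 at the end of the chain bears a formal minus charge. On the other molecule, C1 carries the methyl group and C4 carries the carbonyl group. In the product, C1, C5, N3, N2 and C4 make up a ring of five atoms, and neither nitrogen has a formal charge left.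

The calculation locates a saddle point between these two sides. There the reacting atoms form a ring of five atoms, and the carbonyl group on C4 is s-cis, with its oxygen on the same side of its bond to C4 as the double bond C1-C4. This saddle point and the minima on both sides were optimised at B3LYP-D3(BJ)/def2-SVP; each other level named below is a single point on those geometries.

Two questions are open. What does a change of level do to the barrier, and how high is the barrier at each level? Unless something else is named, barriers are counted from the separated molecules and given in electronic energy, in the gas phase, at B3LYP-D3(BJ)/def2-SVP.

Take the shifts first, one level at a time. From B3LYP-D3(BJ)/def2-SVP to B3LYP/6-31G(d)//B3LYP-D3(BJ)/def2-SVP the barrier, counted from the separated molecules, rises by 8.6 kcal/mol; both barriers are in electronic energy in the gas phase. With the second single-point level, from B3LYP-D3(BJ)/def2-SVP to ωB97X-D/6-311+G(d,p)//B3LYP-D3(BJ)/def2-SVP the barrier, counted from the separated molecules, rises by 3.1 kcal/mol; both barriers are in electronic energy in the gas phase.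

And the barriers themselves? Level after level on the same structures (the saddle point and the minima on both sides, from B3LYP-D3(BJ)/def2-SVP), the barrier in electronic energy above the separated molecules in the gas phase reads 7.1 kcal/mol at B3LYP-D3(BJ)/def2-SVP, 15.7 kcal/mol at B3LYP/6-31G(d) and 10.2 kcal/mol at ωB97X-D/6-311+G(d,p).

What energy separates the two ends of the step? We can take the same levels in the same order. The calculation gives a reaction energy of -23.4 kcal/mol at B3LYP-D3(BJ)/def2-SVP in the gas phase, in electronic energy, between the separate, relaxed molecules of the two sides. Next comes a reaction energy of -18.3 kcal/mol at B3LYP/6-31G(d)//B3LYP-D3(BJ)/def2-SVP in the gas phase, in electronic energy, between the separate, relaxed molecules of the two sides. The third entry is a reaction energy of -32.1 kcal/mol at ωB97X-D/6-311+G(d,p)//B3LYP-D3(BJ)/def2-SVP in the gas phase, in electronic energy, between the separate, relaxed molecules of the two sides.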